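`[H]/N=[CH:2]/[CH:5]=[C:9](/N)O`

An amino group and a hydroxyl group sit on C9 of `[H]/N=[CH:2]/[CH:5]=[C:9](/N)O`, one end of a chain of three carbons, and an imine nitrogen sits on C2 at the other end, with C5 and its single hydrogen between them. The step leads to `N=[C:2]=[CH:5][CH:9](N)O`. The steps of one class all share one pattern of changing bonds between the same elements; in this step a carbon-hydrogen bond forms, a carbon-hydrogen bond breaks, a carbon-carbon single bond becomes a double bond and a carbon-carbon double bond becomes a single bond; the members are steps that start from one molecule, taken from a public data set and computed anew. In the steps of one class the same bonds change and the same ones share an atom; the members have at most 8 non-hydrogen atoms. In the reactant, C2 is doubly bonded to the imine nitrogen, which bears a hydrogen of its own, and C2 also bears H2 as its one hydrogen. The imine double bond and the double bond C9-C5 are joined through the single bond C5-C2. Neither species bears a formal charge, and neither holds a ring as drawn. H2 is the hydrogen that shifts: C2-H2 breaks and C9-H2 forms in the same step. C5-C2 rises to a double bond, and C9-C5 drops to a single bond. At the saddle point the reacting atoms C2, C5, C9 and H2 form a ring of four atoms. The product is a ketenimine: C2 now stands between two double bonds and bears no hydrogen, C5 is doubly bonded to C2, and C9 is a saturated carbon bearing the former H2, the amino group and the hydroxyl group. Electronic energies in the gas phase, barriers from the minimum at the reactant end of the path; both levels on geometries from B3LYP-D3(BJ)/def2-SVP. Between B3LYP/def2-SVP and B3LYP-D3(BJ)/def2-SVP this step's barrier moves by -0.5 kcal/mol: from 69.6 kcal/mol to 69.1 kcal/mol. Among the 194 steps of its class computed alike the median move is -0.1 kcal/mol; between -0.6 kcal/mol and +0.3 kcal/mol lie eight of ten: this step lies inside that span. A small median move, -0.1 kcal/mol: the allowance is what to mind; the barrier at B3LYP-D3(BJ)/def2-SVP of a next step computed alike is estimated by its barrier at B3LYP/def2-SVP with the class's median added, give or take 0.5 kcal/mol: eight of ten or more of the counted steps lay inside. With nothing added this step's barriers at B3LYP/def2-SVP and at B3LYP-D3(BJ)/def2-SVP lie 0.5 kcal/mol apart; with the median added the sum reads 69.5 kcal/mol and misses by 0.4 kcal/mol: within the allowance. This step belongs to the 194 steps counted.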